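Take the two partners as drawn, `C/[CH:7]=[CH:1]/[CH:9]=[CH:6]/C=O` and `FC(F)C[CH:3]=[O:2]`. In the chain with two double bonds, C7 carries a methyl group and C6 carries an aldehyde group. In the partner with the fluorines, C3 is the aldehyde carbon, O2 is its oxygen, and C3 carries a two-carbon chain that ends in two fluorines. The reaction as drawn is `C/[CH:7]=[CH:1]/[CH:9]=[CH:6]/C=O.FC(F)C[CH:3]=[O:2]>>C[C@@H:7]1[CH:1]=[CH:9][C@H:6](C=O)[C@H:3](CC(F)F)[O:2]1`.

The step drawn here, read from left to right, is a hetero-Diels-Alder reaction of a diene with a heterodienophile.

C6-C3 is a new bond, and C7-O2 is a new bond. C3-O2 drops to a single bond, C6-C9 drops to a single bond, C1-C7 drops to a single bond, and C9-C1 rises to a double bond. The product has a six-membered ring made of C7, C1, C9, C6, C3 and O2, with the methyl group on C7, the aldehyde group on C6 and the fluorinated chain on C3.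

The saddle point and the minima on both sides were optimised at B3LYP-D3(BJ)/def2-SVP. At the saddle point the reacting atoms form a ring of six atoms, and the shape is endo. How high is the barrier? And how far apart do the numbers from other levels lie for this same saddle point?

Here the level is B3LYP-D3(BJ)/def2-SVP in the gas phase, energies are told in electronic energy and a barrier is measured from the separated molecules, save where something else is named. The optimised saddle point comes out with a barrier of 17.1 kcal/mol at B3LYP-D3(BJ)/def2-SVP in the gas phase, in electronic energy, above the separated molecules. Four single points on those structures come next. The first gives a barrier of 23.4 kcal/mol at B3LYP-D3(BJ)/def2-TZVP//B3LYP-D3(BJ)/def2-SVP in the gas phase, in electronic energy, above the separated molecules. The second gives a barrier of 15.3 kcal/mol at PBE0-D3(BJ)/def2-SVP//B3LYP-D3(BJ)/def2-SVP in the gas phase, in electronic energy, above the separated molecules. The third gives a barrier of 23.8 kcal/mol at ωB97X-D/6-311+G(d,p)//B3LYP-D3(BJ)/def2-SVP in the gas phase, in electronic energy, above the separated molecules. The fourth gives a barrier of 25.8 kcal/mol at ωB97X-D/def2-TZVP//B3LYP-D3(BJ)/def2-SVP in the gas phase, in electronic energy, above the separated molecules.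

Now the two ends of the step, the separate partners against the ring product. The series opens with a reaction energy of -22.5 kcal/mol at B3LYP-D3(BJ)/def2-SVP in the gas phase, in electronic energy, between the separate, relaxed molecules of the two sides. Next stands a reaction energy of -15.3 kcal/mol at B3LYP-D3(BJ)/def2-TZVP//B3LYP-D3(BJ)/def2-SVP in the gas phase, in electronic energy, between the separate, relaxed molecules of the two sides. Then comes a reaction energy of -30.7 kcal/mol at PBE0-D3(BJ)/def2-SVP//B3LYP-D3(BJ)/def2-SVP in the gas phase, in electronic energy, between the separate, relaxed molecules of the two sides. The fourth entry is a reaction energy of -24.2 kcal/mol at ωB97X-D/6-311+G(d,p)//B3LYP-D3(BJ)/def2-SVP in the gas phase, in electronic energy, between the separate, relaxed molecules of the two sides. The series closes with a reaction energy of -22.6 kcal/mol at ωB97X-D/def2-TZVP//B3LYP-D3(BJ)/def2-SVP in the gas phase, in electronic energy, between the separate, relaxed molecules of the two sides.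

Back to the barrier, and to the gap between each single point and the starting number. With B3LYP-D3(BJ)/def2-SVP as the reference, B3LYP-D3(BJ)/def2-TZVP//B3LYP-D3(BJ)/def2-SVP gives a barrier, counted from the separated molecules, that is 6.3 kcal/mol higher, in electronic energy in the gas phase. For the second single point, with B3LYP-D3(BJ)/def2-SVP as the reference, PBE0-D3(BJ)/def2-SVP//B3LYP-D3(BJ)/def2-SVP gives a barrier, counted from the separated molecules, that is 1.8 kcal/mol lower, in electronic energy in the gas phase. For the third, with B3LYP-D3(BJ)/def2-SVP as the reference, ωB97X-D/6-311+G(d,p)//B3LYP-D3(BJ)/def2-SVP gives a barrier, counted from the separated molecules, that is 6.7 kcal/mol higher, in electronic energy in the gas phase. Finally, with B3LYP-D3(BJ)/def2-SVP as the reference, ωB97X-D/def2-TZVP//B3LYP-D3(BJ)/def2-SVP gives a barrier, counted from the separated molecules, that is 8.7 kcal/mol higher, in electronic energy in the gas phase.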